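On seeing `CC[C:1]#[N+:8][CH2-:4].COC[C:7]#[C:2]C>>CC[C:1]1=[N:8][CH2:4][C:7](COC)=[C:2]1C`, the forecaster judged that a very reactive dipole was meeting a plain alkyne. The step drawn here, read from left to right, is a 1,3-dipolar cycloaddition of a nitrile ylide to an alkyne. Partner A is `[CH2-:4][N+:8]#[C:1]CC`, which bears C1, C4 and N8, and partner B is `C[C:2]#[C:7]COC`, which bears C2 and C7. C1 carries the ethyl group and is tied through N8 to the methylene carbon C4. N8 bears the formal positive charge and C4 the formal negative one. C2 carries a methyl group and C7 a methoxymethyl group, and those two carbons share the triple bond. As drawn, C1-C2 and C4-C7 form in the same step. The product is a five-membered ring with one nitrogen in it.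

The forecaster pictured C4 as the nucleophilic end of the dipole, holding the main share of its highest occupied orbital, but this picture is probably mistaken, as the nucleophilic end of a simple nitrile ylide is usually the nitrile carbon, here C1. From that picture it reasoned that C4 would lead the attack on C7, whose nearby ether oxygen could help carry negative character. The C4-C7 contact should be the short one, and C1-C2 should lag and stay long. The forecaster reasoned that such a dipole should react readily. It thought an alkyne with no withdrawing group would give only a moderate orbital match. The forecaster concluded that the barrier should land between those two pulls. It argued that a strongly exothermic ring closure should give an early transition state with both forming bonds still long.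

The calculation now takes over, starting with the new contacts. The optimised saddle point has C1-C2 measuring 2.43 Å at the transition state. The forecast of 2.60 Å for C1-C2 came out 0.17 Å too long. On the methylene side, the computed structure has C4-C7 measuring 2.55 Å. The forecast of 2.22 Å for C4-C7 came out 0.33 Å too short. The product end has C1-C2 measuring 1.49 Å at the product end of the path and C4-C7 measuring 1.51 Å.

Now for the energies: unless the sentence names something else, read every energy as electronic energy at M06-2X/def2-TZVP on geometries from B3LYP-D3(BJ)/def2-SVP in the gas phase and every barrier as measured from the complex of the two partners. Frontier orbitals come next, and the calculation places the HOMO of partner A at -5.3 eV at B3LYP-D3(BJ)/def2-SVP and the LUMO of partner B at 0.8 eV at B3LYP-D3(BJ)/def2-SVP. The gap from the HOMO of partner A to the LUMO of partner B at B3LYP-D3(BJ)/def2-SVP, 6.1 eV, is smaller than the gap from the HOMO of partner B to the LUMO of partner A at B3LYP-D3(BJ)/def2-SVP, 6.9 eV. Bending the two partners into shape has a price: the electronic distortion energy of partner A at B3LYP-D3(BJ)/def2-SVP in the gas phase, 9.6 kcal/mol, is larger than that of partner B, 7.5 kcal/mol. Against that price stands an electronic interaction energy of -11.1 kcal/mol between the two distorted partners at the transition state at B3LYP-D3(BJ)/def2-SVP in the gas phase. The full step comes to a reaction energy of -85.5 kcal/mol at M06-2X/def2-TZVP//B3LYP-D3(BJ)/def2-SVP in the gas phase, in electronic energy, between the minima at the two ends of the path. Now the height of the climb: the barrier in electronic energy above the complex of the two partners in the gas phase, always with the saddle point and the minima on both sides as optimised at B3LYP-D3(BJ)/def2-SVP, comes to 12.3 kcal/mol at B3LYP-D3(BJ)/def2-SVP, 11.7 kcal/mol at B3LYP/6-31G(d), 13.5 kcal/mol at ωB97M-V/def2-TZVP, 14.4 kcal/mol at ωB97X-D/def2-SVP and 14.0 kcal/mol at M06-2X/def2-TZVP. The blind forecast of 12.0 kcal/mol for the barrier in electronic energy above the complex of the two partners at M06-2X/def2-TZVP//B3LYP-D3(BJ)/def2-SVP in the gas phase came out 2.0 kcal/mol too low, which counts as a hit.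

The last question is how far the bonds have come. For this question, by bond order is meant the Wiberg bond order in the IAO basis, by charge the IAO charge, at B3LYP-D3(BJ)/def2-SVP. The calculation has a C1-C2 bond order of 0.20 at the transition state and a C4-C7 bond order of 0.19. Beside these stand a C2-C7 bond order of 2.57 and a C4-N8 bond order of 1.46. Charge also moves between the partners: partner A has given up 0.11 e of charge at the transition state, and partner B has taken up 0.11 e of charge at the transition state. The two forming bonds have made 19% of their change in bond order on average at the transition state. The blind forecast that the transition state would be early holds: the transition state is early.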